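`[CH2:3]=[N+:9]=[N-:4].COC(=O)[C:1](OC(C)=O)=[CH2:2]`

Notes for later: two ways to close one ring. C1 of the alkene `COC(=O)[C:1](OC(C)=O)=[CH2:2]` carries both substituents, the ester group and the acetoxy group, the ester through its carbonyl carbon and the acetoxy group through an oxygen. C2 has two hydrogens and nothing else, a plain methylene end. Diazomethane, `[CH2:3]=[N+:9]=[N-:4]`, has the methylene carbon C3 at one end, N9 in the middle with a formal plus charge, and N4 at the far end with a formal minus charge. The dipole has two different ends and the alkene has two different ends. Which end meets which gives the fork.

On the substituted carbon at nitrogen path, C3-C2 and N4-C1 form: `[CH2:3]=[N+:9]=[N-:4].COC(=O)[C:1](OC(C)=O)=[CH2:2]>>COC(=O)[C@:1]1(OC(C)=O)[N:4]=[N:9][CH2:3][CH2:2]1`. In the drawn product `COC(=O)[C@@:1]1(OC(C)=O)[CH2:2][CH2:3][N:9]=[N:4]1`, C1 is bonded to N4 and to C2, and the methylene carbons C2 and C3 are neighbours. On the substituted carbon at carbon path, C3-C1 and N4-C2 form: `[CH2:3]=[N+:9]=[N-:4].COC(=O)[C:1](OC(C)=O)=[CH2:2]>>COC(=O)[C@@:1]1(OC(C)=O)[CH2:3][N:9]=[N:4][CH2:2]1`. In the drawn product `COC(=O)[C:1]1(OC(C)=O)[CH2:3][N:9]=[N:4][CH2:2]1`, C1 sits between the methylene carbons C2 and C3, and each of these is bonded to a nitrogen. Both products are five-membered rings. In both, C3-N9 drops to a single bond, and so does the alkene bond C1-C2.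

The forecaster reasoned that C3 would be the nucleophilic end of the dipole and N4 the electrophilic end. The forecaster argued that the ester group on C1 would make the alkene electron-poor. It reasoned that the main interaction should run from the high-lying filled orbital of the dipole to the empty orbital of the alkene. That empty orbital was thought to have its largest lobe on C2. The forecaster reasoned that C3 should bond to C2 and that N4 should bond to C1. The forecaster thought that a bond from C3 to the substituted C1 would raise the barrier. It argued that the slimmer nitrogen end should mind the two groups on C1 less. The forecaster reasoned that the acetoxy group could stabilise cationic character at C1 as C3 attacked C2, but it mistook the polarity: nucleophilic attack on C2 pushes negative charge towards C1. The forecaster expected that the substituted carbon at nitrogen path would have the lower barrier. It guessed a size for the gap as well.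

The level is ωB97M-V/def2-TZVP//B3LYP-D3(BJ)/def2-SVP in the gas phase and the energies are given in electronic energy, unless something else is named; a barrier is counted from the separated molecules. The blind forecast that the substituted carbon at nitrogen path would have the lower barrier holds: the barrier in electronic energy above the separated molecules at ωB97M-V/def2-TZVP//B3LYP-D3(BJ)/def2-SVP in the gas phase on the substituted carbon at nitrogen path, 9.4 kcal/mol, is lower than that on the substituted carbon at carbon path, 14.0 kcal/mol. On the size of the gap, the blind forecast of 5.0 kcal/mol for the gap by which the substituted carbon at nitrogen path would lie below the other, both barriers taken in electronic energy above the separated molecules at ωB97M-V/def2-TZVP//B3LYP-D3(BJ)/def2-SVP in the gas phase, came out 0.4 kcal/mol too large, which counts as a hit.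

In the calculation, the substituted carbon at nitrogen path is favoured over the substituted carbon at carbon path, of the paths computed. Set side by side, the barrier in electronic energy above the separated molecules at ωB97M-V/def2-TZVP//B3LYP-D3(BJ)/def2-SVP in the gas phase of the substituted carbon at carbon path lies 4.6 kcal/mol above that of the substituted carbon at nitrogen path.

What sets the two transition states apart? The reacting atoms form a ring of five atoms on each path, with the carbonyl group of the methyl ester s-cis to the alkene bond C1-C2 in both. The charges are IAO charges and the bond orders are of Wiberg's kind, in the IAO basis, at B3LYP-D3(BJ)/def2-SVP. For the position along the path, the transition state is early in both paths. The two paths are about the same in the mean share of their change in bond order that the two forming bonds have made, the charge on C3 and the charge on N4, all at the transition state.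

How evenly do the two forming bonds move on each path? In the computed structures, the synchronicity at the transition state of the substituted carbon at nitrogen path, 0.63, is smaller than that at the transition state of the substituted carbon at carbon path, 0.97. At the transition state of the substituted carbon at nitrogen path, N4-C1 is less advanced than C3-C2. N4-C2 and C3-C1 are about equally far along at the transition state of the substituted carbon at carbon path.

Next come the two alkene carbons. The calculation has a charge of -0.27 e on C2 at the transition state of the substituted carbon at nitrogen path beside a charge of 0.07 e on C1. The other path has a charge of -0.29 e on C2 at the transition state of the substituted carbon at carbon path beside a charge of 0.12 e on C1.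

What about the two ring products? The reaction energy in electronic energy between the separate, relaxed molecules of the two sides at ωB97M-V/def2-TZVP//B3LYP-D3(BJ)/def2-SVP in the gas phase on the substituted carbon at nitrogen path, -39.9 kcal/mol, and that on the substituted carbon at carbon path, -40.2 kcal/mol, are about the same.

For comparison, the barrier in electronic energy above the separated molecules at B3LYP-D3(BJ)/def2-SVP in the gas phase on the substituted carbon at nitrogen path, 5.0 kcal/mol, is lower than that on the substituted carbon at carbon path, 10.8 kcal/mol.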